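`O=C(C(F)(F)F)[C@H:1]1[CH:5]=[CH:7][CH2:4][S:9]1(=O)=O`

Student: When this sulfone ring gives up sulfur dioxide, what happens to the two bonds at sulfur on the way, and where is the top of the climb?

Tutor: Start with the bonds. C1-S9 breaks and C4-S9 breaks; no bond in this step forms between atoms that were unbonded. The reactant is `O=C(C(F)(F)F)[C@H:1]1[CH:5]=[CH:7][CH2:4][S:9]1(=O)=O`, a five-membered ring made of S9, C1, C5, C7 and C4. C1 carries the trifluoroacetyl group and one hydrogen, while C4 is a plain methylene end. Sulfur carries two oxygen atoms that stay on it throughout. Within the carbon chain, C1-C5 rises to a double bond, C7-C4 rises to a double bond, and C5-C7 drops to a single bond. What leaves the ring is `O=S=O`, and what remains is the open chain `O=C(C(F)(F)F)/[CH:1]=[CH:5]/[CH:7]=[CH2:4]`. The whole event, with labels, is `O=C(C(F)(F)F)[C@H:1]1[CH:5]=[CH:7][CH2:4][S:9]1(=O)=O>>O=C(C(F)(F)F)/[CH:1]=[CH:5]/[CH:7]=[CH2:4].O=[S:9]=O`.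

The two carbon ends are differently substituted, and that gives us things to ask. How long is each of the two bonds to sulfur at the top of the climb? Where along the path does the transition state stand? Does the change run in a single sweep, or with a pause? And how high is the climb?

Two conventions come before any number. For the bonding, the bond orders are of Wiberg's kind, in the IAO basis. For the energies, the level is B3LYP-D3(BJ)/def2-SVP in the gas phase and the energies are given in electronic energy, unless something else is named; a barrier is counted from the minimum at the reactant end of the path.

Now walk along the path from the ring. On the way the bonds change, the calculation finds that along the path the bonds change in one stage. As for the place of the saddle point, the transition state comes at 49% of the stretch of the path in which the bonds change, and judged by how far the bond changes have come, the transition state is central. In it the trifluoroacetyl carbonyl lies s-cis to the forming C1-C5 double bond, and the carbon chain is still held by sulfur at C1 and at C4.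

Look at the two carbon-sulfur contacts at that very place. There, 49% into the stretch of the path in which the bonds change, the electronic energy at B3LYP-D3(BJ)/def2-SVP in the gas phase stands at 14.7 kcal/mol above the minimum at the reactant end of the path; C1-S9 is 2.41 Å long (bond order 0.28), C4-S9 is 2.20 Å long (0.42). Each bond also has a mark of its own on the path: C1-S9 reaches half of its change at 43% of the stretch of the path in which the bonds change, and C4-S9 reaches half of its change at 52% of that stretch.

Then the height itself. The path's own top corresponds to a barrier in electronic energy above the minimum at the reactant end of the path at B3LYP-D3(BJ)/def2-SVP in the gas phase that comes to 14.7 kcal/mol. A single-point energy on the same geometries yields a barrier in electronic energy above the minimum at the reactant end of the path at ωB97M-V/def2-TZVP//B3LYP-D3(BJ)/def2-SVP in the gas phase that comes to 28.7 kcal/mol. Keep both values in view, each with its own method attached, when you quote a height for this step.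

What is left to look at is the far end, where sulfur dioxide and the open chain lie beside each other. Ask what distance now separates S9 from each of its former carbon neighbours, and what remains of the bonding between them. At the product end, 100% into the stretch of the path in which the bonds change, the electronic energy at B3LYP-D3(BJ)/def2-SVP in the gas phase stands at 1.7 kcal/mol above the minimum at the reactant end of the path; C1-S9 is 2.87 Å long (bond order 0.04), C4-S9 is 2.94 Å long (0.04).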